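`C1C[C:10]([CH-:9][N+:8](C2CC2)=[CH2:4])=[C:7]([CH3:1])C1>>C1C/[C:10](=[CH:9]/[N:8](C2CC2)[CH3:4])[C:7](=[CH2:1])C1`

`C[N+:8](=[CH2:4])[CH-:9][C:10]1=[C:7]([CH3:1])CCC1>>C[N:8]([CH3:4])/[CH:9]=[C:10]1/CCC[C:7]1=[CH2:1]`

Read from left to right, both reactions drawn here are of one class: each is a [1,6] shift of hydrogen from a methyl group, cis to the dipole on the far carbon of the vinyl group, to the methylene end of a vinyl azomethine ylide, giving an N-methyl-1-aminodiene.

Same in both reactions: a five-membered carbocycle with one double bond in the ring, and all the reacting atoms hang on that double bond. C7 carries the methyl group C1, which holds H1. C10 carries C9, drawn with the negative charge. C9 is bonded to N8, drawn with the positive charge, and N8 is double-bonded to the methylene carbon C4.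

The bond changes are identical for the cyclopropyl member and the methyl member. H1-C4 forms and H1-C1 breaks. C1-C7 rises to a double bond, C10-C9 rises to a double bond, C7-C10 drops to a single bond and N8-C4 drops to a single bond.

The one group that differs is the third substituent on N8: a cyclopropyl ring in the cyclopropyl member, a methyl group in the methyl member. N8 keeps the same three neighbours from start to end, and the group's own bond to N8 is untouched. The group therefore sits on an atom directly next to C4, the carbon that takes up H1, and four bonds away from C1.

Both products are neutral. The ring bears two exocyclic double bonds, one to C1 and one to C9, and C4 is now a methyl group on N8. N8 in the product of the cyclopropyl member carries cyclopropyl and methyl; N8 in the product of the methyl member carries two methyl groups.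

Gaps of 1.0 kcal/mol or less are left uncalled; both kinds of energy rest on the geometries computed at B3LYP-D3(BJ)/def2-SVP, and the harmonic frequencies are computed there too; the numbers compared are barriers at B3LYP-D3(BJ)/def2-SVP in the gas phase; for either member a barrier is the height above the reactant at its lowest located minimum; the free energies are for 298.15 K, each molecule taken as an ideal gas at 1 atm. In electronic energy the calculation gives 5.5 kcal/mol for the cyclopropyl member and 5.9 kcal/mol for the methyl member: 0.4 kcal/mol apart, and so too close to call. In free energy the barrier is 4.9 kcal/mol for the cyclopropyl member and 6.5 kcal/mol for the methyl member; between the two lies a gap of 1.6 kcal/mol, the cyclopropyl member being the lower. The barriers move by -0.6 kcal/mol for the cyclopropyl member and by +0.6 kcal/mol for the methyl member between electronic energy and free energy; the gap, the methyl member's barrier less the cyclopropyl member's, goes from +0.4 kcal/mol to +1.6 kcal/mol: a move of 1.2 kcal/mol. Over 41 counted pairs, made of 49 reactions of this class, 0.5 kcal/mol is the median size of a barrier's move and 0.4 kcal/mol that of a gap's; eight of ten gaps move by 1.0 kcal/mol or less; where the gap is called in electronic energy, in 23 pairs, the order holds in free energy in 17, turns in none and is too close to call in 6; this pair is one of those counted. Where a further pair of the class comes in, what the gap is in electronic energy serves as the estimate in free energy, and eight of ten stay within 1.0 kcal/mol of that; a single barrier moves further, though by less than twice as much: 0.5 kcal/mol in the median against 0.4 kcal/mol; these numbers are on the change of the kind of energy alone, not on how true the harmonic treatment is. Here the gap moves by 1.2 kcal/mol, which is beyond the allowance of 1.0 kcal/mol; the order of the two is too close to call in electronic energy and called in free energy, with the cyclopropyl member the lower.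

How often such an estimate holds was counted on some computed cases of the class; for further cases it may hold less often.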